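What can be read off the drawing, with nothing assumed? The molecule `C/[N:9]=[N+:2](\C)[N-:5]C(C)=O` is a chain of three nitrogen atoms, and two of them bear formal charges. N5 carries the formal negative charge and an acetyl group. N2, in the middle, carries the formal positive charge and a methyl group. N9, at the other end, carries a methyl group and a double bond to N2. The other molecule, `C[C:6]#[C:3]Br`, is an alkyne with a methyl group on C6 and a bromine atom on C3. The two ends of the chain differ, and so do the two ends of the triple bond, so two different rings can close.

What has to be known next is which bonds each pairing makes. Path 1 is written `CC(=O)[N-:5]/[N+:2](C)=[N:9]/C.C[C:6]#[C:3]Br>>CC(=O)[N:5]1[N:2](C)[N:9](C)[C:6](C)=[C:3]1Br`. Here N9-C6 and N5-C3 form, and the product is `CC(=O)[N:5]1[C:3](Br)=[C:6](C)[N:9](C)[N:2]1C`, with the bromine on the ring carbon bonded to N5 and the methyl group on the ring carbon bonded to N9. Path 2 is written `CC(=O)[N-:5]/[N+:2](C)=[N:9]/C.C[C:6]#[C:3]Br>>CC(=O)[N:5]1[N:2](C)[N:9](C)[C:3](Br)=[C:6]1C`. Here N9-C3 and N5-C6 form, and the product is `CC(=O)[N:5]1[C:6](C)=[C:3](Br)[N:9](C)[N:2]1C`, with the two groups exchanged. Both products are rings of five atoms, and on both paths N9-N2 drops to a single bond and C3-C6 drops to a double bond. Only the pairing separates the two paths.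

Can the pairing be guessed from the structures alone? The forecaster reasoned that N5 would be the nucleophilic end of the chain, since it pictured N9 as a neutral imine-like nitrogen. The forecaster reasoned that the bromine would make C3 the electrophilic carbon of the alkyne. Path 1 would then match nucleophile to electrophile. Path 2 would pair N5 with the methyl-bearing C6, which the forecaster thought the electron-rich carbon. The forecaster expected that path 1 would have the lower barrier, and it guessed a figure for the gap as well.

The level is ωB97M-V/def2-TZVP//B3LYP-D3(BJ)/def2-SVP in the gas phase and the energies are given in electronic energy, unless something else is named; a barrier is counted from the separated molecules. As for the order of the two barriers, the blind forecast that path 1 would have the lower barrier does not hold: the barrier in electronic energy above the separated molecules at ωB97M-V/def2-TZVP//B3LYP-D3(BJ)/def2-SVP in the gas phase on path 2, 10.8 kcal/mol, is lower than that on path 1, 13.8 kcal/mol. The blind forecast of 2.0 kcal/mol for the gap by which path 1 would lie below the other, both barriers taken in electronic energy above the separated molecules at ωB97M-V/def2-TZVP//B3LYP-D3(BJ)/def2-SVP in the gas phase, came out 5.0 kcal/mol too large. Path 2 is favoured over path 1, of the paths computed, and the barrier in electronic energy above the separated molecules at ωB97M-V/def2-TZVP//B3LYP-D3(BJ)/def2-SVP in the gas phase of path 1 lies 3.0 kcal/mol above that of path 2.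

Those are two energies and nothing more. What do the two saddle points look like? At both transition states the reacting atoms form a ring of five atoms. Bond orders are Wiberg bond orders in the IAO basis and charges are IAO charges, at B3LYP-D3(BJ)/def2-SVP. How far have the new bonds come by then? The transition state is early in both paths. N9-C6 stands at 29% of its change in bond order at the transition state of path 1, and N5-C3 stands at 27% of its change in bond order. At the transition state of path 1, N9-C6 and N5-C3 are about equally far along. N9-C3 stands at 28% of its change in bond order at the transition state of path 2, and N5-C6 stands at 25% of its change in bond order. N9-C3 and N5-C6 are about equally far along at the transition state of path 2.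

What, then, do the alkyne carbons carry at these points? The labels stay with their atoms: C3 bears the bromine on both paths, and C6 bears the methyl group. Path 1 shows C6 with a charge of -0.03 e at the transition state of path 1 and C3 with a charge of -0.21 e. Path 2 shows C3 with a charge of -0.22 e at the transition state of path 2 and C6 with a charge of 0.00 e. And the two ends of the nitrogen chain? The two paths are about the same in the charge on N9 and the charge on N5, all at the transition state.

The two rings also differ in where the bromine stands, so the products deserve a question of their own: how do the two reaction energies compare? The reaction energy in electronic energy between the separate, relaxed molecules of the two sides at ωB97M-V/def2-TZVP//B3LYP-D3(BJ)/def2-SVP in the gas phase on path 2, -69.5 kcal/mol, is lower than that on path 1, -66.4 kcal/mol.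

A last question concerns the method used for the geometries: what barriers does it give by itself? The barrier in electronic energy above the separated molecules at B3LYP-D3(BJ)/def2-SVP in the gas phase on path 1, 8.2 kcal/mol, is higher than that on path 2, 4.6 kcal/mol.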